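At the reactant end of the path there are two molecules and no bond between them. The azide `[N-]=[N+]=Nc1c(F)c(F)c(F)c(F)c1F` carries a chain of three nitrogen atoms on a ring of six carbons with five fluorine atoms. The alkene `C=C(C)OCC` has an ethoxy group and a methyl group on one of its two doubly bonded carbons and two hydrogens on the other. With labels, the step is drawn as `Fc1c(F)c(F)c([N:1]=[N+:2]=[N-:5])c(F)c1F.CCO[C:3](C)=[CH2:9]>>CCO[C@@:3]1(C)[N:5]=[N:2][N:1](c2c(F)c(F)c(F)c(F)c2F)[CH2:9]1`. As drawn, from left to right, this step is a 1,3-dipolar cycloaddition of an azide to an alkene.

The labels put N1 on the fluorinated ring, N2 in the middle of the chain with a formal positive charge, and N5 at the free end with a formal negative charge. C9 is the methylene end of the alkene, and C3 is the carbon that holds the ethoxy and methyl groups. Two bonds form: N1-C9 and N5-C3. Each joins an end of the nitrogen chain to one alkene carbon, and N2 stays between N1 and N5 with no new partner. As drawn, C9-C3 drops to a single bond, and N1-N2 drops to a single bond. The product holds a ring of five atoms. In it, C3 bears four different groups, and the drawing shows no formal charges.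

Two conventions apply to all the numbers from here on. For the energies, energies are given in electronic energy at B3LYP-D3(BJ)/def2-SVP in the gas phase and a barrier is counted from the complex of the two partners, unless something else is named. For the bonds, the charges are IAO charges and the bond orders are of Wiberg's kind, in the IAO basis.

How long are N1-C9 and N5-C3 on the way up to the transition state, and what is the energy there? At 23% of the stretch of the path in which the bonds change, the electronic energy at B3LYP-D3(BJ)/def2-SVP in the gas phase is 22.5 kcal/mol above the complex of the two partners, with N1-C9 at 2.31 Å (bond order 0.16), N5-C3 at 2.40 Å (0.15).

Where does the transition state lie? The transition state lies at 42% of the stretch of the path in which the bonds change.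

How far have the two forming bonds come at that point? The two forming bonds have made 34% of their change in bond order at the transition state, on average: by that measure (under 40% early, over 60% late) it is early; where it lies on the way, in per cent of the stretch, is another measure.

How high is the saddle point? The calculation gives a barrier of 24.9 kcal/mol at B3LYP-D3(BJ)/def2-SVP in the gas phase, in electronic energy, above the complex of the two partners. Beside it stands a barrier of 27.9 kcal/mol at ωB97M-V/def2-TZVP//B3LYP-D3(BJ)/def2-SVP in the gas phase, in electronic energy, above the complex of the two partners. Along the path the bonds change in one stage.

What do N1-C9 and N5-C3 measure on the far side of the transition state, and what is the energy there? At 75% of the stretch of the path in which the bonds change, the electronic energy at B3LYP-D3(BJ)/def2-SVP in the gas phase is 13.0 kcal/mol above the complex of the two partners, with N1-C9 at 1.81 Å (bond order 0.73), N5-C3 at 1.83 Å (0.69).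

The path goes on beyond the point at 75% of that stretch: the energy there is still 29.4 kcal/mol above the minimum at the product end of the path. The step as a whole comes with a reaction energy of -16.4 kcal/mol at B3LYP-D3(BJ)/def2-SVP in the gas phase, in electronic energy, between the minima at the two ends of the path. B3LYP-D3(BJ)/def2-SVP puts this step's reaction energy too high: on the same geometries ωB97M-V/def2-TZVP gives -24.0 kcal/mol.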